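What can be read off the drawing before anything is computed? The reactant is `[CH:1](=[O:5])[CH2:2][CH2:7][NH2:3]`. C1 is an aldehyde carbon, double-bonded to O5 and carrying H1. Its neighbour C2 is a methylene group, C7 is a second methylene group, and C7 carries the amino group with N3.

What can these groups do? Two channels are told here. Channel 1 is drawn as `O=[CH:1][CH2:2][CH2:7][NH2:3]>>[CH2:2]=[CH2:7].O=[CH:1][NH2:3]`. N3-C1 forms, C2-C1 and C7-N3 break, and C7-C2 rises to a double bond; the products are ethylene and formamide. Channel 2 is drawn as `[CH:1](=[O:5])[CH2:2][CH2:7][NH2:3]>>[O+:5]#[C-:1].[CH2:2]=[CH2:7].[NH3:3]`. N3-H1 forms, and C1-H1, C7-N3 and C2-C1 break. C7-C2 rises to a double bond here as well, C1-O5 rises to a triple bond, C1 and O5 remain as carbon monoxide, and N3 with H1 makes ammonia. Both channels break C2-C1 and C7-N3, and both give ethylene. They differ in what N3 takes up: C1 in channel 1, H1 in channel 2. At the saddle point of channel 1 the reacting atoms form a ring of four atoms. At the saddle point of channel 2, five of the six named atoms form a ring, and a changing bond lies outside it.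

What would a forecaster, with the structures and no number, expect? The forecaster thought that a four-centre ring would weigh against channel 1. The forecaster argued that formamide would be a strongly stabilised product. The forecaster reasoned that this low-lying product side would pull that transition state down. The forecaster reasoned that channel 2 would have to cleave three bonds, including a strong aldehydic carbon-hydrogen bond. The forecaster judged that expelling carbon monoxide from an aldehyde carbon would be costly. The forecaster expected that channel 1 would have the lower barrier. The forecaster also guessed a figure for the gap between the two barriers.

The energies are the RGD1 data set's own, at B3LYP-D3/TZVP; the set assigned each saddle point to its reaction with a trained classifier and reports no path followed from any of them at a DFT level; bond orders and charges are ours, at B3LYP-D3(BJ)/def2-SVP on the data set's geometries. What follows is electronic energy at B3LYP-D3/TZVP in the gas phase wherever nothing else is named, with each barrier counted from the reactant as the data set optimised it on its own. The blind forecast that channel 1 would have the lower barrier holds: the barrier in electronic energy at B3LYP-D3/TZVP in the gas phase (above the reactant as the data set optimised it on its own) on channel 1, 59.2 kcal/mol, is lower than that on channel 2, 66.7 kcal/mol. On the size of the gap, the blind forecast of 15.0 kcal/mol for the gap by which channel 1 would lie below the other, both barriers taken in electronic energy at B3LYP-D3/TZVP in the gas phase (above the reactant as the data set optimised it on its own), came out 7.5 kcal/mol too large.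

Between the two saddle points, the barrier in electronic energy at B3LYP-D3/TZVP in the gas phase (above the reactant as the data set optimised it on its own) of channel 2 lies 7.5 kcal/mol above that of channel 1. No winner is named among these channels: the data set holds further channels from this reactant that are not told here.

What about the two sides of each reaction? The reaction energy in electronic energy at B3LYP-D3/TZVP in the gas phase (between the molecules of the two sides, each as the data set optimised it on its own) on channel 1, 3.5 kcal/mol, is lower than that on channel 2, 19.4 kcal/mol.

What do the saddle points look like, bond by bond? The bond orders are of Wiberg's kind, in the IAO basis and the charges are IAO charges, at B3LYP-D3(BJ)/def2-SVP on the data set's geometries. Where does each saddle point stand between reactant and product? The transition state is central in both channels.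

In channel 1, how far has each bond come? N3-C1 has made 66% of its change in bond order at the transition state of channel 1, C2-C1 has made 48% of its change in bond order, and C7-N3 has made 55% of its change in bond order. At the transition state of channel 1, N3-C1 is further along than C2-C1.

Channel 2 has four such bonds to ask about, those that form or break. For the two bonds to H1, N3-H1 has made 70% of its change in bond order at the transition state of channel 2, and C1-H1 has made 72% of its change in bond order. For the two bonds between heavy atoms, C7-N3 has made 29% of its change in bond order, and C2-C1 has made 42% of its change in bond order. At the transition state of channel 2, N3-H1 is further along than C2-C1, and C1-H1 is further along than C7-N3 at the transition state of channel 2. Setting the other two pairs side by side, at the transition state of channel 2, N3-H1 is further along than C7-N3, and at the transition state of channel 2, C2-C1 is less advanced than C1-H1.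

What charge does N3 carry at the two saddle points? The charge on N3 at the transition state of channel 1, -0.45 e, is more negative than that at the transition state of channel 2, -0.42 e.

C7-N3 breaks in both channels. The share of its change in bond order that C7-N3 has made at the transition state of channel 2, 29%, is smaller than that at the transition state of channel 1, 55%. Does the barrier go with the share of its change that C7-N3 has made?

In this pair the lower barrier in electronic energy at B3LYP-D3/TZVP in the gas phase goes with the larger share of its change in bond order that C7-N3 has made at the transition state.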